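`F/[CH:8]=[CH:5]/[CH2:9][B:2](Cl)Cl>>F[C@H:8]([CH:5]=[CH2:9])[B:2](Cl)Cl`

`N#CC/[CH:8]=[CH:5]/[CH2:9][B:2](Cl)Cl>>N#CC[C@H:8]([CH:5]=[CH2:9])[B:2](Cl)Cl`

Each of the two reactions drawn here, read from left to right, is a 1,3-borotropic shift of an allylboron compound.

A single group separates the two structures: the substituent on C8 is a fluorine atom in the fluoro member and a cyanomethyl group, bound through its methylene carbon, in the cyanomethyl member. Each reactant carries boron atom B2, with its two chlorine atoms, on the methylene carbon C9; C9 is bonded to C5, and C5 is joined to C8 by a double bond. In both reactions the B2-C8 bond forms and the B2-C9 bond breaks. C5-C8 drops to a single bond, and C9-C5 rises to a double bond. The varied group sits directly on one of the atoms that acquire a new bond. In each product, C8 bears boron, the varied group, one hydrogen and a terminal vinyl group made up of C5 and C9, and it is a stereocentre as drawn.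

Electronic energy and the gas phase apply to every barrier here; gaps of 1.0 kcal/mol or less are left uncalled; the two barriers have the same kind of zero: the reactant at its lowest located minimum; each structure is the one optimised at B3LYP-D3(BJ)/def2-SVP, whatever the level of its energy.

The fluoro member's barrier stands at 30.4 kcal/mol and the cyanomethyl member's at 27.1 kcal/mol at B3LYP/def2-SVP: the cyanomethyl member has the lower barrier, by 3.3 kcal/mol.

At B3LYP-D3(BJ)/def2-SVP the barrier is 29.5 kcal/mol for the fluoro member and 24.7 kcal/mol for the cyanomethyl member; between the two lies a gap of 4.8 kcal/mol, the cyanomethyl member being the lower.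

The barriers move by -0.9 kcal/mol for the fluoro member and by -2.4 kcal/mol for the cyanomethyl member between B3LYP/def2-SVP and B3LYP-D3(BJ)/def2-SVP; the gap, the cyanomethyl member's barrier less the fluoro member's, goes from -3.3 kcal/mol to -4.8 kcal/mol: a move of 1.5 kcal/mol.

Over 130 counted pairs, made of 95 reactions of this class, a gap moves by 0.6 kcal/mol in the median where a barrier moves by 2.5 kcal/mol (sizes alone), and by 1.1 kcal/mol or less in eight pairs of ten; of the 90 pairs whose gap is called at B3LYP/def2-SVP, the order at B3LYP-D3(BJ)/def2-SVP is the same in 83, the reverse in none and too close to call in 7; this pair is among those counted.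

Where a further pair of the class comes in, the estimate of the gap at B3LYP-D3(BJ)/def2-SVP is the gap at B3LYP/def2-SVP, to within 1.1 kcal/mol in eight cases of ten; a barrier by itself moves by 2.5 kcal/mol in the median, at least twice as far as a gap (0.6 kcal/mol); how true either level is lies outside these numbers.

Here the gap moves by 1.5 kcal/mol, which is beyond the allowance of 1.1 kcal/mol; and the order stands: the lower barrier is the cyanomethyl member's at B3LYP/def2-SVP and at B3LYP-D3(BJ)/def2-SVP.

How often such an estimate holds was counted on some computed cases of the class; for further cases it may hold less often.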